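Study notes, one step. Start at the reactant end, with the two molecules as drawn: `CC(=O)[C:2]#[N+:6][N-:9]C` and `CO[C:4]#[C:1]C`, and the drawing ends at `CO[c:4]1[c:2](C(C)=O)[n:6][n:9](C)[c:1]1C`.

As drawn, from left to right, this step is a 1,3-dipolar cycloaddition of a nitrile imine to an alkyne.

Read the first molecule atom by atom. C2 carries the acetyl group and is joined to N6 by a triple bond. N6 carries the formal plus charge and links on to N9. N9 carries the formal minus charge and a methyl group. So the chain to watch runs C2, N6, N9.

Now the second molecule. C4 carries the methoxy group, C1 carries a methyl group, and the two are joined by a triple bond.

Now the product. Its ring has five atoms, going round: C2, N6, N9, C1, C4. The acetyl group stays on C2, the methoxy group on C4, and the two methyl groups stay on N9 and C1. Two bonds form, C2-C4 and N9-C1, and each joins an end of the chain to an end of the alkyne. Note the pairing, which is easy to misread: the carbon with the methoxy group ends up next to the carbon with the acetyl group, and the carbon with the methyl group ends up on N9. C2-N6, N6-N9 and C4-C1 stay on as ring bonds. The drawn product carries no formal charges.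

Two conventions for everything below: the level is B3LYP-D3(BJ)/def2-SVP in the gas phase, the energies are given in electronic energy and a barrier is counted from the complex of the two partners, unless something else is named. Likewise, by bond order is meant the Wiberg bond order in the IAO basis.

The drawing leaves the energies and the place of the saddle point open. Where does the transition state lie? The transition state lies at 18% of the stretch of the path in which the bonds change.

How high does the path go? The climb there is a barrier that comes to 13.8 kcal/mol above the complex of the two partners, in electronic energy at B3LYP-D3(BJ)/def2-SVP in the gas phase. Beside it stands a barrier that comes to 15.7 kcal/mol above the complex of the two partners, in electronic energy at ωB97M-V/def2-TZVP//B3LYP-D3(BJ)/def2-SVP in the gas phase.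

How far have the forming bonds got at the transition state? At the transition state the two forming bonds stand, on average, at 15% of their change in bond order; under 40% counts as early and over 60% as late, so it is early; the per cent of the stretch measures something else, the place on the way. The path runs in one stage.

Keep an eye on C2-C4 and N9-C1 here: once 24% of the stretch of the path in which the bonds change lies behind, the electronic energy at B3LYP-D3(BJ)/def2-SVP in the gas phase has come to 13.1 kcal/mol above the complex of the two partners; C2-C4 measures 2.17 Å (bond order 0.32), N9-C1 measures 2.46 Å (0.22).

Back to C2, C4, N9 and C1: once 98% of that stretch lies behind, the energy has come to -81.3 kcal/mol; C2-C4 measures 1.45 Å (bond order 1.20), N9-C1 measures 1.44 Å (1.15).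

At 98% of that stretch the path is not yet at its end: the energy there lies 22.5 kcal/mol above the minimum at the product end of the path. End to end, the calculation gives a reaction energy that comes to -103.8 kcal/mol between the minima at the two ends of the path, in electronic energy at B3LYP-D3(BJ)/def2-SVP in the gas phase.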